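The forecaster could see the drawn structures and which bonds change; it could see no energy, no length and no charge from the calculation. The reaction as drawn is `COC(=O)[N-:8][N+:2](C)=[CH2:5].C[C:7]([N+](=O)[O-])=[CH2:6]>>COC(=O)[N:8]1[N:2](C)[CH2:5][C@@:7](C)([N+](=O)[O-])[CH2:6]1`.

As drawn, from left to right, this step is a 1,3-dipolar cycloaddition of an azomethine imine to an alkene.

Partner A is `[CH2:5]=[N+:2](C)[N-:8]C(=O)OC`, which bears N2, C5 and N8, and partner B is `[CH2:6]=[C:7](C)[N+](=O)[O-]`, which bears C6 and C7. In partner A, N8 carries the negative formal charge and the ester group, while N2 carries the positive formal charge and a methyl group and is double-bonded to the methylene carbon C5. In partner B, C7 carries a methyl group and the nitro group and is double-bonded to the methylene carbon C6. Two new bonds form, C5-C7 and N8-C6. C5-N2 drops to a single bond, and C7-C6 drops to a single bond. The drawn product is a five-membered ring.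

The forecaster reasoned that the nitro group would pull electron density out of the alkene and leave C6 as the electrophilic site. It reasoned that N8 would be the richer nucleophilic end of the dipole and that C5 would be the poorer one. The forecaster expected N8-C6 to be the shorter of the two forming contacts, since it would join the best donor to the best acceptor at an unsubstituted methylene. The forecaster judged that C5-C7 would stay well open because C7 would have to become a fully substituted carbon. The forecaster expected a large charge transfer from partner A to partner B to keep the barrier down. It expected the new quaternary centre at C7 to raise that barrier somewhat. The forecaster pictured a transition state reached while the ring would still be open. It concluded that the transition state would be early, closer to the separated molecules than to the ring.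

For the energies that now begin, what follows is enthalpy at ωB97M-V/def2-TZVP on geometries from B3LYP-D3(BJ)/def2-SVP in the gas phase, with each barrier counted from the separated molecules, wherever nothing else is named. The path computed for this step runs through the exo saddle point. The calculation gives a 2.5 kcal/mol barrier at ωB97M-V/def2-TZVP//B3LYP-D3(BJ)/def2-SVP in the gas phase, in enthalpy, above the separated molecules. The blind forecast of 13.0 kcal/mol for the barrier in enthalpy above the separated molecules at ωB97M-V/def2-TZVP//B3LYP-D3(BJ)/def2-SVP in the gas phase proved 10.5 kcal/mol too high. For the step as a whole, the computed result is a reaction energy of -49.0 kcal/mol at ωB97M-V/def2-TZVP//B3LYP-D3(BJ)/def2-SVP in the gas phase, in enthalpy, between the separate, relaxed molecules of the two sides.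

The energy spent on deformation is the next question. The electronic distortion energy of partner B at B3LYP-D3(BJ)/def2-SVP in the gas phase, 8.3 kcal/mol, is larger than that of partner A, 5.4 kcal/mol. Against that stands an electronic interaction energy of -18.4 kcal/mol between the two distorted partners at the transition state at B3LYP-D3(BJ)/def2-SVP in the gas phase. The frontier orbitals of the separated partners come next. The gap from the HOMO of partner B to the LUMO of partner A at B3LYP-D3(BJ)/def2-SVP, 6.4 eV, is larger than the gap from the HOMO of partner A to the LUMO of partner B at B3LYP-D3(BJ)/def2-SVP, 3.5 eV.

The geometry of the saddle point can now be taken bond by bond. The optimised structure has an N8-C6 distance of 2.04 Å at the transition state. The forecast of 2.05 Å for N8-C6 proved 0.01 Å too long, which counts as a hit. The other forming bond in that structure has a C5-C7 distance of 2.49 Å. The forecast of 2.60 Å for C5-C7 proved 0.11 Å too long, which counts as a hit. The ring has an N8-C6 distance of 1.46 Å at the product end of the path and a C5-C7 distance of 1.56 Å.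

Distances alone leave open how much bonding is present, and bond orders address that. Here, bond orders are Wiberg bond orders in the IAO basis and charges are IAO charges, at B3LYP-D3(BJ)/def2-SVP. Along the path the bonds change in one stage. The saddle point carries a bond order of 0.40 for N8-C6 at the transition state and a bond order of 0.21 for C5-C7. The two bonds drawn double in the reactants stand at a bond order of 1.50 for C5-N2 and a bond order of 1.45 for C7-C6. Measured against the ring, N8-C6 has covered 37% of the way to its product bond order. By the same measure, C5-C7 has covered 20% of the way to its product bond order. The two forming bonds have made 29% of their change in bond order on average. As for the position of the saddle point along the path, the blind forecast that the transition state would be early holds: the transition state is early.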